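In `Fc1ccccc1-c1cccc([C:7]2=[CH:4][C:3](=[O:10])[C:1](=[O:2])[O:5]2)c1` the five-membered ring consists of O5, C1, C3, C4 and C7. C1 is a carbonyl carbon that carries O2 and is bonded to the ring oxygen O5 and to C3. C3 is a second carbonyl carbon, carrying O10 and bonded to C4. C4 bears one hydrogen as its only substituent and is joined to C7 by the ring's carbon-carbon double bond. C7 is bonded to O5 and carries an aryl group: a phenyl ring with a second phenyl ring meta to C7, and this second ring has a fluorine ortho to the bond between the two rings. The reaction as drawn is `Fc1ccccc1-c1cccc([C:7]2=[CH:4][C:3](=[O:10])[C:1](=[O:2])[O:5]2)c1>>Fc1ccccc1-c1cccc([C:7]([CH:4]=[C:3]=[O:10])=[O:5])c1.[C-:1]#[O+:2]`. The step drawn here, read from left to right, is a loss of carbon monoxide from a furan-2,3-dione to an alpha-oxoketene. Two bonds of the ring break, O5-C1 and C1-C3, and both of them end at C1. C1 departs with O2 as carbon monoxide, drawn with a triple bond between the two atoms, a formal negative charge on C1 and a formal positive charge on O2. O5-C7 rises to a double bond, and O5 becomes the oxygen of a ketone carbonyl at C7. C4-C7 drops to a single bond. C3-C4 rises to a double bond, and C3 becomes the central carbon of the ketene unit, bonded only to C4 and O10. The product is an open chain attached to the aryl group through C7.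

Barriers are heights above the reactant at its lowest located minimum; the structures are the gas-phase ones throughout, and a solvent model is laid on them in single-point calculations; one level serves throughout, B3LYP-D3(BJ)/def2-SVP, and the energies are electronic. This step has a barrier of 28.5 kcal/mol in the gas phase and one of 31.8 kcal/mol in a conductor-like polarizable continuum model of acetonitrile; that makes a shift of +3.3 kcal/mol. Taking the 368 counted steps of the class together, a median shift of +3.1 kcal/mol is found, and a span of +1.8 kcal/mol to +3.7 kcal/mol for eight of ten; this step is one of the counted; it lies within that span. Where a further step of this class comes in, to get the barrier in the conductor-like model of acetonitrile, add 3.1 kcal/mol to the one in the gas phase, plus or minus 1.3 kcal/mol, the span's greatest distance from the median; the margin tells how well the one medium's barrier can stand in for the other's, nothing on the continuum model's accuracy. Worked through for this step, 28.5 kcal/mol plus 3.1 kcal/mol equals 31.6 kcal/mol, beside 31.8 kcal/mol computed in the conductor-like model of acetonitrile, a distance of 0.2 kcal/mol, inside the margin; had nothing been added, 3.3 kcal/mol would lie between the two.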